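`CC(=O)[C:2]#[N+:9][S-:6].C1C[C:1](=[O:8])C1`

Bonds to make here are C2-O8 and S6-C1, and none is broken outright, in this reaction: `CC(=O)[C:2]#[N+:9][S-:6].C1C[C:1](=[O:8])C1>>CC(=O)[C:2]1=[N:9][S:6][C:1]2(CCC2)[O:8]1`. As drawn, from left to right, this step is a 1,3-dipolar cycloaddition of a nitrile sulfide to a carbonyl group.

The nitrile sulfide `CC(=O)[C:2]#[N+:9][S-:6]` is an open chain. C2 is triple-bonded to N9, N9 carries the formal positive charge, and S6, bonded to N9, carries the formal negative charge. So the reacting ends of this molecule are C2 and S6, with N9 between them. S6 bears nothing besides N9. The one substituent on C2 is an acetyl group, joined to C2 through its carbonyl carbon, and none of the bonds of that group stands among those that change.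

The other molecule, `[O:8]=[C:1]1CCC1`, is cyclobutanone, a four-membered carbon ring with one carbonyl group. C1 is the ring carbon of that carbonyl, double-bonded to O8, and its two ring neighbours are methylene carbons. The ring has no other substituent.

The pairing is sulfur end to carbonyl carbon and nitrile carbon to carbonyl oxygen: S6 goes onto C1, O8 goes onto C2. C2-N9 drops to a double bond. O8-C1 drops to a single bond.

The product `CC(=O)[C:2]1=[N:9][S:6][C:1]2(CCC2)[O:8]1` is neutral, with the formal charges gone, and has a new five-membered ring running through C2, N9, S6, C1 and O8. C1 now bears S6 and O8 and stays in the four-membered ring, so it is the atom shared by both rings. C2 keeps the acetyl group and now bears O8.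

Electronic energies in the gas phase, barriers from the separated molecules; both levels on geometries from B3LYP-D3(BJ)/def2-SVP. This step's barrier is 11.4 kcal/mol at B3LYP/def2-SVP and 4.2 kcal/mol at B3LYP-D3(BJ)/def2-SVP: it moves by -7.2 kcal/mol. The class's own record, 35 steps computed alike: a median move of -7.5 kcal/mol, eight of ten from -9.1 kcal/mol to -5.8 kcal/mol: this step lies inside that span. A next step of this class computed alike: its barrier at B3LYP/def2-SVP plus the class's median, give or take 1.7 kcal/mol, is what to expect at B3LYP-D3(BJ)/def2-SVP: it held in eight of ten or more of these steps. For this step the sum is 3.9 kcal/mol and the barrier at B3LYP-D3(BJ)/def2-SVP 4.2 kcal/mol: 0.3 kcal/mol apart, within the allowance; taken as it is, the barrier at B3LYP/def2-SVP misses that at B3LYP-D3(BJ)/def2-SVP by 7.2 kcal/mol; this step is one of the 35 steps counted.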